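Which groups sit on or next to the reacting atoms of this step? The step as drawn is `CC(C)(C)O[C:9]1=[C:4](C)[N:2](C)[C:5](=[O:8])[C:7]1=O>>CC(C)(C)O[C:9](/[C:4](C)=[N:2]/C)=[C:7]=O.[C-:5]#[O+:8]`.

As drawn, from left to right, this step is a loss of carbon monoxide from a pyrrole-2,3-dione to an imidoylketene.

On the left stands a single molecule, `C[C:4]1=[C:9](OC(C)(C)C)[C:7](=O)[C:5](=[O:8])[N:2]1C`. Its ring has five atoms, in the order N2, C5, C7, C9, C4, with a double bond between C9 and C4. N2 and C4 each carry a methyl group, C9 carries a tert-butoxy group through its oxygen, and C5 and C7 are carbonyl carbons, with O8 as the oxygen on C5.

What stands on the right? Two molecules, `C/[N:2]=[C:4](\C)[C:9](=[C:7]=O)OC(C)(C)C` and `[C-:5]#[O+:8]`. The imidoylketene is an open chain, with its ketene unit at C7 and C9 and a carbon-nitrogen double bond between C4 and N2. The carbon monoxide is made of C5 and O8, with a formal negative charge on C5 and a formal positive charge on O8.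

Which bonds are gone? Two ring bonds break, N2-C5 and C5-C7, and both of them are bonds to C5.

Which bonds are new? No pair of atoms unbonded on the left is bonded on the right. What is new lies between atoms already joined: N2-C4 rises to a double bond, C7-C9 rises to a double bond and C5-O8 rises to a triple bond, while C9-C4 drops to a single bond.

The class is one in which one molecule becomes two; a reaction energy here is the product side's energy less the reactant side's, taken between the separate, relaxed molecules of the two sides; the geometries, the harmonic frequencies and the energies all come from one level, B3LYP-D3(BJ)/def2-SVP in the gas phase; free energies are for ideal gases at 298.15 K, each species at 1 atm.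

This step has an electronic reaction energy of 48.9 kcal/mol; in free energy it stands at 32.1 kcal/mol: a correction of -16.8 kcal/mol.

By itself the entropy term is -13.5 kcal/mol: each of the two products has translation and rotation of its own, where the one reactant had a single share; the remaining -3.3 kcal/mol of the correction comes from zero-point energy and thermal enthalpy.

For the 8,144 computed steps of whatever class in which one molecule becomes two, the largest with 24 non-hydrogen atoms, -15.1 kcal/mol is the median correction, and from -17.1 kcal/mol to -13.3 kcal/mol lie four in five; for a similar step of a class not counted here: take 15.1 kcal/mol off its electronic reaction energy; margin 2.0 kcal/mol. That margin comes from the steps counted, most of which lose a small molecule, and does not hold for every class: many steps that split a molecule take off about 18 kcal/mol.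

-16.5 kcal/mol is the median correction of 226 counted steps of this one class; four in five of them lie from -17.0 kcal/mol to -15.8 kcal/mol; the step told here stands inside that range.

For a further step of the class: take 16.5 kcal/mol off its electronic reaction energy to obtain the one in free energy; margin 0.7 kcal/mol (how far that range reaches from its median); a margin here is on the correction alone, not on the reaction energy's own accuracy.

Here the rule by the count of molecules yields 33.8 kcal/mol and the calculation 32.1 kcal/mol: a gap of 1.7 kcal/mol, inside that rule's margin of 2.0 kcal/mol.

The class's rule, worked likewise: 48.9 kcal/mol less 16.5 kcal/mol gives 32.4 kcal/mol, 0.3 kcal/mol from the computed 32.1 kcal/mol, inside the class's margin of 0.7 kcal/mol; the nearer estimate is the class's. This step's electronic reaction energy is better taken from ωB97M-V/def2-TZVP, which on the same geometries gives +37.3 kcal/mol.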